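`C[C:8](C)=[O+:1][O-:5].CCCC[NH:7]C`

Notes on this step, for later. C8-N7 and O5-H7 have to form and N7-H7 has to break in `C[C:8](C)=[O+:1][O-:5].CCCC[NH:7]C>>CCCC[N:7](C)[C:8](C)(C)[O:1][OH:5]`. As drawn, from left to right, this step is an addition of an N-H bond across a carbonyl oxide. Partner A is `C[C:8](C)=[O+:1][O-:5]`, which bears O1, O5 and C8, and partner B is `CCCC[NH:7]C`, which bears H7 and N7.

Reading the drawing: C8 carries two methyl groups and a double bond to O1, O1 has the formal plus charge, and O5, the end atom of the chain, has the formal minus charge. N7 carries a methyl group, a butyl chain and H7. In the product N7 is joined to C8 and the former H7 sits on O5. C8-O1 drops to a single bond. The two oxygens stay joined throughout.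

Open points to settle. Does the nitrogen reach C8 while H7 still sits on N7, or does H7 travel in the same motion? Which partner pays for the change of shape? How high is the climb, and where does the step end?

Geometry comes next. The optimised saddle point has C8-N7 at 2.16 Å and O5-H7 at 1.86 Å and N7-H7 at 1.04 Å at the transition state. For reference, the ends of the path give an N7-H7 distance of 1.03 Å at the reactant end of the path, a C8-N7 distance of 1.48 Å at the product end of the path and an O5-H7 distance of 0.98 Å.

Convention for the next lines: bond orders are Wiberg bond orders in the IAO basis and charges are IAO charges, at B3LYP-D3(BJ)/def2-SVP. How far has each bond come in those terms? The saddle point carries a bond order of 0.30 for C8-N7 at the transition state, a bond order of 0.11 for O5-H7 and a bond order of 0.80 for N7-H7. C8-N7 has made 29% of its change in bond order, and O5-H7 has made 5% of its change in bond order. N7-H7 has made 6% of its change in bond order. C8-N7 is further along than O5-H7 at the transition state. Where between reactant and product does this point lie? The transition state is early.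

What moves along the path at this point? The saddle point has a single imaginary frequency of 137i cm-1. Of the stretching of the three forming and breaking bonds in the imaginary mode, C8-N7 makes up 62%. Of the stretching of the three forming and breaking bonds in the imaginary mode, O5-H7 makes up 37%.

Where does charge shift on the way in? The nitrogen shows a charge of -0.41 e on N7 at the reactant end of the path, then a charge of -0.30 e on N7 at the transition state. The end oxygen shows a charge of -0.48 e on O5 at the reactant end of the path, then a charge of -0.55 e on O5 at the transition state.

Now for energies: unless something else is named, an energy here is an electronic energy with zero-point energy at ωB97M-V/def2-TZVP on geometries from B3LYP-D3(BJ)/def2-SVP in the gas phase and a barrier is counted from the complex of the two partners. What does it cost to bend each partner into shape? The electronic distortion energy of partner A at B3LYP-D3(BJ)/def2-SVP in the gas phase, 12.3 kcal/mol, is larger than that of partner B, 1.7 kcal/mol. Against that cost stands an electronic interaction energy of -23.5 kcal/mol between the two distorted partners at the transition state at B3LYP-D3(BJ)/def2-SVP in the gas phase.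

How high is the climb? The calculation gives a 1.8 kcal/mol barrier in electronic energy with zero-point energy above the complex of the two partners at ωB97M-V/def2-TZVP//B3LYP-D3(BJ)/def2-SVP in the gas phase. And where does the step end? The path closes with a reaction energy that comes to -32.1 kcal/mol in electronic energy with zero-point energy between the minima at the two ends of the path at ωB97M-V/def2-TZVP//B3LYP-D3(BJ)/def2-SVP in the gas phase.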